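`C/[N:7]=[CH:3]/[CH:5]=[CH:6]\[O:2][C:8](=O)c1ccc(F)cc1>>C[N:7](/[CH:3]=[CH:5]\[CH:6]=[O:2])[C:8](=O)c1ccc(F)cc1`

`C[Si](C)(C)C[C:8](=O)[O:2]/[CH:6]=[CH:5]\[CH:3]=[N:7]\C>>C[Si](C)(C)C[C:8](=O)[N:7](C)/[CH:3]=[CH:5]\[CH:6]=[O:2]`

Read from left to right, both reactions drawn here are of one class: each is a 1,5-shift of an acyl group from oxygen to nitrogen.

In both the 4-fluorophenyl member and the (trimethylsilyl)methyl member, the same chain of five atoms carries the acyl group: N7, C3, C5, C6 and O2, in that order. N7 is an imine nitrogen that bears a methyl group and is double-bonded to C3. A single bond joins C3 to C5, C5 is double-bonded to C6, and C6 bears O2, the singly bonded oxygen of an enol ester. O2 is bonded to the acyl carbon C8, which also carries a carbonyl oxygen. Each reactant is an imine and an enol ester in one molecule. In both reactions N7-C8 forms and O2-C8 breaks. Along the chain, N7-C3 drops to a single bond, C3-C5 rises to a double bond, C5-C6 drops to a single bond and C6-O2 rises to a double bond. The one group that is changed sits directly on C8, the atom at which one bond forms and another breaks. In the 4-fluorophenyl member it is a benzene ring attached through one ring carbon, with fluorine para to C8. In the (trimethylsilyl)methyl member it is a methylene carbon bearing a silicon atom with three methyl groups. Each product is an amide at N7, whose substituents are the methyl group, C8 and C3, and an aldehyde at C6, which is double-bonded to O2.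

For either member a barrier is the height above the reactant at its lowest located minimum; gaps of 1.0 kcal/mol or less are left uncalled; the numbers compared are electronic energies at B3LYP-D3(BJ)/def2-SVP; the geometries come from the gas phase for both media. In the gas phase the calculation gives 13.1 kcal/mol for the 4-fluorophenyl member and 13.7 kcal/mol for the (trimethylsilyl)methyl member: 0.6 kcal/mol apart, and so too close to call. For the 4-fluorophenyl member the barrier in a conductor-like polarizable continuum model of acetonitrile is 10.5 kcal/mol, for the (trimethylsilyl)methyl member it is 12.6 kcal/mol; the 4-fluorophenyl member's is the lower by 2.1 kcal/mol. The barriers move by -2.6 kcal/mol for the 4-fluorophenyl member and by -1.1 kcal/mol for the (trimethylsilyl)methyl member between the gas phase and the conductor-like model of acetonitrile: the gap (the (trimethylsilyl)methyl member's barrier less the 4-fluorophenyl member's) goes from +0.6 kcal/mol to +2.1 kcal/mol and so moves by 1.5 kcal/mol. For the 151 pairs counted in this class, which 137 reactions make up, the median size of a barrier's move is 1.1 kcal/mol, that of a gap's move 0.7 kcal/mol; 1.5 kcal/mol or less is the move of eight gaps in ten; taken over the 92 pairs whose gap is called in the gas phase: the same order in the conductor-like model of acetonitrile in 83, the other order in none, too close to call in 9; this pair is one of those counted. Turning to a further pair of the class, the gap in the gas phase stands for the gap in the conductor-like model of acetonitrile, give or take 1.5 kcal/mol in eight cases of ten; a barrier by itself moves by 1.1 kcal/mol in the median, more than a gap (0.7 kcal/mol) but less than twice as far; none of these numbers says how accurate the continuum model is. For this pair the gap's move is 1.5 kcal/mol: within the 1.5 kcal/mol that covers eight cases of ten; the order of the two is too close to call in the gas phase and called in the conductor-like model of acetonitrile, with the 4-fluorophenyl member the lower.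

How often such an estimate holds was counted on some computed cases of the class; for further cases it may hold less often.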